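Student: Which bonds change in this step, and how much does its barrier depend on the way it is calculated?

Tutor: Start from the structures as drawn: `CC[C:2]#[N+:3][CH2-:1].C[C:5]1=[CH:7]C1>>CC[C:2]1=[N:3][CH2:1][C@H:7]2C[C@@:5]12C`. As drawn, from left to right, this step is a 1,3-dipolar cycloaddition of a nitrile ylide to an alkene. Now take the groups on the reacting atoms, one molecule at a time. In the ylide `CC[C:2]#[N+:3][CH2-:1]`, C2 carries an ethyl group and a triple bond to N3, and N3 bears the formal positive charge. On its other side N3 is joined to C1, a methylene end with two hydrogens and the formal negative charge.

The alkene `C[C:5]1=[CH:7]C1` is a methylcyclopropene, a three-membered carbon ring with one double bond. That double bond joins C5 and C7. C5 bears the methyl group and C7 a single hydrogen, and the third ring atom, a methylene carbon, is bonded to both of them.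

Two bonds form, each joining one end of the ylide to one end of the alkene: C2-C5 is one new bond and C1-C7 the other. C5-C7 drops to a single bond. The triple bond of the ylide is drawn as a double bond on the product side, and the formal charges on N3 and C1 are gone.

The product `CC[C:2]1=[N:3][CH2:1][C@H:7]2C[C@@:5]12C` holds a new five-membered ring of four carbons and one nitrogen, sharing one edge with the three-membered ring. C2 now bears the ethyl group and a double bond to N3. C5 has four carbon neighbours, its methyl group among them, while C7 has kept its hydrogen and C1 its two.

Electronic energies in the gas phase, barriers from the complex of the two partners; both levels on geometries from B3LYP-D3(BJ)/def2-SVP. The two molecules first bind to a complex that lies 5.3 kcal/mol below them at B3LYP-D3(BJ)/def2-SVP; from the separated molecules the saddle point stands at 1.0 kcal/mol: the barriers here count from the complex, where the climb starts. One caution: in a basis of this size each partner borrows the other's basis functions once the two are close, which lowers the complex and the transition state by a few kcal/mol against the separated molecules (basis-set superposition). This step's barrier is 6.3 kcal/mol at B3LYP-D3(BJ)/def2-SVP and 7.5 kcal/mol at ωB97M-V/def2-TZVP: it moves by +1.2 kcal/mol. The class's own record, 193 steps computed alike: a median move of +1.3 kcal/mol, eight of ten from +0.5 kcal/mol to +1.9 kcal/mol: this step lies inside that span. What to allow for on a next step of this class computed alike: 0.8 kcal/mol around the barrier at B3LYP-D3(BJ)/def2-SVP with the class's median added, as in eight of ten or more of these steps. For this step too the sum came within the allowance: 7.6 kcal/mol, 0.1 kcal/mol from its barrier at ωB97M-V/def2-TZVP; without the median added the miss is 1.2 kcal/mol; this step is itself among the 193 steps counted.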